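You start by reading the groups at the reacting atoms, so here is the step as drawn: `C=C[C:8]#[N+:1][O-:9].C/[N:6]=[CH:3]/CCC#N>>C=C[C:8]1=[N:1][O:9][C@H:3](CCC#N)[N:6]1C`. As drawn, from left to right, this step is a 1,3-dipolar cycloaddition of a nitrile oxide to an imine.

What sits at those atoms? In the nitrile oxide, C8 carries a vinyl group and a triple bond to N1. You will see the formal plus charge on N1 and the formal minus charge on its neighbour O9. In the imine, N6 carries a methyl group, and C3, at the other end of the double bond, carries one hydrogen and a two-carbon chain ending in a cyano group.

Which bonds change? Two bonds form: C8-N6 and O9-C3. N6-C3 drops to a single bond, and C8-N1 is drawn as a double bond in the product, where N1 and O9 carry no formal charge. What do you get? The product has a five-membered ring of C8, N1, O9, C3 and N6. C3 is bound to O9, N6, a hydrogen and the chain, and it is drawn as a stereocentre.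

The structures are the gas-phase ones throughout, and a solvent model is laid on them in single-point calculations; every barrier here is an electronic energy at B3LYP-D3(BJ)/def2-SVP; the zero of every barrier is the separated molecules. This step's barrier stands at 4.3 kcal/mol in the gas phase and at 7.2 kcal/mol in a conductor-like polarizable continuum model of acetonitrile, a shift of +2.9 kcal/mol with the change of medium. With 73 steps of this class counted, the median shift of the barrier is +2.2 kcal/mol; eight of ten lie between +0.6 kcal/mol and +3.2 kcal/mol; this step belongs to those counted and lies within that span. Should a further step of the class come up, the class's rule gives that step's barrier in the conductor-like model of acetonitrile as the one in the gas phase plus 2.2 kcal/mol, plus or minus 1.6 kcal/mol, the farthest that the span runs from its median; the margin tells how well the one medium's barrier can stand in for the other's, nothing on the continuum model's accuracy; the margin of this class is larger than half of its median shift (1.6 kcal/mol against 2.2 kcal/mol): in eight of ten counted steps the barrier shifts the same way, by +0.6 kcal/mol at one end and +3.2 kcal/mol at the other. Worked through for this step, 4.3 kcal/mol plus 2.2 kcal/mol equals 6.5 kcal/mol; in the conductor-like model of acetonitrile the calculation finds 7.2 kcal/mol; the two lie 0.7 kcal/mol apart, inside the margin; the barrier in the gas phase, left as it is, lies 2.9 kcal/mol from the value computed in the conductor-like model of acetonitrile.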